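Let us put on the board only what the forecaster could see: the drawn reactant `[H]/[N:4]=[CH:6]\CC[C:9](=[CH2:7])[CH3:3]`, the drawn product `C1C[CH:6]([NH2:4])[CH2:7][C:9]1=[CH2:3]`, the list of bonds that change, and the method and medium. No length, no bond order and no energy of the calculation was in view.

We read the drawing ourselves. The reactant is a chain. N4 is doubly bonded to C6 at one side of it. At the other side C9 carries the methylene carbon C7, through a double bond, and the methyl carbon C3, which bears H3. In the product C6-C7 is a new bond, and it closes a five-membered carbon ring. N4-H3 forms as well, and C3-H3 breaks. C6-N4 drops to a single bond, and so does C9-C7, which is now part of the ring. C3-C9 rises to a double bond, standing outside the ring. The six reacting atoms, N4, C6, C7, C9, C3 and H3, make up a ring at the transition state.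

Now the forecast. The forecaster reasoned that three bonds change in a single six-centre event. It reasoned that neither the carbon-nitrogen double bond nor the alkene carries a substituent that polarises it, so the barrier should be high. The forecaster argued that tying both partners into one molecule would do nothing for the electronic part of that barrier. For the hydrogen, the forecaster held that nitrogen accepts it more readily than carbon. H3 was therefore expected to sit closer to N4 than to C3 at the saddle point. The forecaster judged that bond making and bond breaking would be comparably advanced, and so it guessed a central transition state.

Then we turn to the geometry of the saddle point. The calculation gives 2.26 Å for C6-C7 and 1.27 Å for N4-H3 and 1.47 Å for C3-H3 at the transition state. To say how far each bond has come we need a convention: bond orders are Wiberg bond orders in the IAO basis and charges are IAO charges, at B3LYP-D3(BJ)/def2-SVP on the data set's geometries. On the two bonds to hydrogen: C3-H3 has made 59% of its change in bond order at the transition state, and N4-H3 has made 55% of its change in bond order. On the carbon-carbon bond: C6-C7 has made 38% of its change in bond order. Over the set, the three forming and breaking bonds have made 51% of their change in bond order on average, and the calculation gives a synchronicity of 0.88 at the transition state.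

What remains is the height, and here too a convention stands in front: energies are given in electronic energy at B3LYP-D3/TZVP in the gas phase, unless something else is named, and a barrier is counted from the reactant as the data set optimised it on its own. The energies are the RGD1 data set's own, at B3LYP-D3/TZVP; the set assigned the saddle point to this reaction with a trained classifier and reports no path followed from it at a DFT level; bond orders and charges are ours, at B3LYP-D3(BJ)/def2-SVP on the data set's geometries. For the forward direction the calculation gives a 50.8 kcal/mol barrier in electronic energy at B3LYP-D3/TZVP in the gas phase (above the reactant as the data set optimised it on its own). Between the two sides it gives a reaction energy of -7.6 kcal/mol in electronic energy at B3LYP-D3/TZVP in the gas phase (between the molecules of the two sides, each as the data set optimised it on its own). For the way back it gives a reverse barrier of 58.4 kcal/mol in electronic energy at B3LYP-D3/TZVP in the gas phase (above the product as the data set optimised it on its own).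

We go through the guesses one at a time. On the position of the transition state: the blind forecast that the transition state would be central holds: the transition state is central. On the bond from nitrogen to the hydrogen: the blind forecast of 1.30 Å for N4-H3 at the transition state came out 0.03 Å too long, which counts as a hit. On the bond from the methyl carbon to the same hydrogen: the forecast of 1.38 Å for C3-H3 came out 0.09 Å too short, which counts as a hit. On the height: the blind forecast of 35.0 kcal/mol for the barrier in electronic energy at B3LYP-D3/TZVP in the gas phase (above the reactant as the data set optimised it on its own) came out 15.8 kcal/mol too low.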